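`CC[CH2:5][C@@H:1](C=O)[O:9][CH:2]=[O:7]>>CC/[CH:5]=[CH:1]/C=O.[O:9]=[CH:2][OH:7]`

`O=C[C@@H:1]([O:9][CH:2]=[O:7])[CH2:5]c1ccco1>>[OH:7][CH:2]=[O:9].O=C/[CH:1]=[CH:5]/c1ccco1`

The two reactions shown share their class: either one, taken from left to right as drawn, is an ester pyrolysis (syn elimination of an acid from a carboxylic or carbonic ester).

The ethyl member and the 2-furyl member have the same reacting atoms. On the left-hand side of each stands one ester: C1 carries an aldehyde group and is bonded to O9 and to C5, O9 is bonded to C2, C2 has a double bond to O7, and C5 carries H5. On the right-hand side of each stand two molecules: formic acid, which holds C2, O7, O9 and H5, and an unsaturated aldehyde, which holds C1 and C5. In both reactions H5-O7 is a new bond, while H5-C5 and C1-O9 are gone. C5-C1 rises to a double bond, O9-C2 rises to a double bond, and C2-O7 drops to a single bond. The one group that is changed is the group on C5. The ethyl member has an ethyl group there; the 2-furyl member has a 2-furyl group, a five-membered ring with one oxygen, bonded to C5 through a ring carbon. On each side of both reactions this group sits directly on C5, an atom whose bonds change, and on the right-hand side it belongs to the unsaturated aldehyde.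

Which member has the lower, that is the more negative, reaction energy is said only for differences above 1.0 kcal/mol; the four numbers rest on the structures optimised at B3LYP-D3(BJ)/def2-SVP; only the level changes; the reaction energies stay electronic and in the gas phase; both reaction energies are defined alike: the difference between the separate, relaxed molecules of the two sides, with the left-hand side subtracted.

At B3LYP-D3(BJ)/def2-SVP the ethyl member shows a reaction energy of 13.9 kcal/mol, the 2-furyl member one of 8.5 kcal/mol, so that the 2-furyl member lies 5.4 kcal/mol lower.

The ethyl member's reaction energy at B3LYP-D3(BJ)/def2-TZVP amounts to 8.0 kcal/mol, the 2-furyl member's to 2.6 kcal/mol, so that the 2-furyl member lies 5.4 kcal/mol lower.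

On paper, the 2-furyl member's reaction forwards and the ethyl member's backwards add up to an exchange, whose energy is the 2-furyl member's reaction energy less the ethyl member's.

From B3LYP-D3(BJ)/def2-SVP to B3LYP-D3(BJ)/def2-TZVP, -5.9 kcal/mol is the shift of the ethyl member's reaction energy and -5.9 kcal/mol that of the 2-furyl member's; the difference is -5.4 kcal/mol both times: unchanged to the tenth.

In this class, where 204 pairs of 220 reactions are counted, signs aside, the median is 5.1 kcal/mol for a reaction energy's shift and 0.5 kcal/mol for a difference's change, and 0.9 kcal/mol bounds the change in eight pairs out of ten; ranking is possible at B3LYP-D3(BJ)/def2-SVP for 128 pairs: at B3LYP-D3(BJ)/def2-TZVP the ranking comes out the same in 114, opposite in none, too close to call in 14; this pair was itself counted for the class.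

If a further pair from the class is to be judged, carry the difference at B3LYP-D3(BJ)/def2-SVP over unchanged; eight times out of ten the difference at B3LYP-D3(BJ)/def2-TZVP lies within 0.9 kcal/mol of that; in 114 of the 128 ranked pairs the lower member stays the same; a difference changes by 0.5 kcal/mol in the median, a reaction energy on its own shifts by 5.1 kcal/mol: at least twice as much; the counts compare one setting with the other and give no verdict on either level.

In this pair the difference is the same to the tenth at both settings, within the rule's 0.9 kcal/mol; and the 2-furyl member keeps the lower reaction energy from B3LYP-D3(BJ)/def2-SVP to B3LYP-D3(BJ)/def2-TZVP.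

How often such an estimate holds was counted on some computed cases of the class; for further cases it may hold less often.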